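`C=CC[N+:5](=[CH2:7])[O-:1].CCOC(=O)[C:3]#[CH:9]`

How far along its path does the saddle point of this step lie, and where does that stand among steps of its kind?

The ring of atoms in which the bonds change is the place to begin: at the saddle point the reacting atoms form a ring of five atoms, namely O1, N5, C7, C3 and C9, and they come from this reaction as drawn: `C=CC[N+:5](=[CH2:7])[O-:1].CCOC(=O)[C:3]#[CH:9]>>C=CC[N:5]1[CH2:7][C:3](C(=O)OCC)=[CH:9][O:1]1`.

As drawn, from left to right, this step is a 1,3-dipolar cycloaddition of a nitrone to an alkyne.

Let us take the molecules one at a time and go slowly. On the left stands the nitrone `C=CC[N+:5](=[CH2:7])[O-:1]`. Three of its atoms react, and they lie in a row: O1 is bonded to N5, and N5 to C7. O1 carries the formal negative charge and N5 the formal positive charge. C7 is a methylene end with two hydrogens, joined to N5 by a double bond. The third group on N5 is an allyl group, and its own carbon-carbon double bond is drawn unchanged on the right of the arrow.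

Beside the nitrone stands the alkyne `[CH:9]#[C:3]C(=O)OCC`. Its two reacting atoms are C3 and C9, joined by a triple bond. C9 is the terminal carbon and bears one hydrogen. C3 bears the ethyl ester group, attached through the carbonyl carbon of that group.

Now the bonds. Two bonds form: C7-C3 joins the methylene end of the nitrone to the ester-bearing carbon of the alkyne, and O1-C9 joins the oxygen to the terminal carbon. No bond breaks as drawn. C7-N5 drops to a single bond, and C3-C9 drops to a double bond. N5-O1 is drawn as a single bond on both sides of the arrow.

That brings us to the product, `C=CC[N:5]1[CH2:7][C:3](C(=O)OCC)=[CH:9][O:1]1`. Its ring runs from O1 to N5, on to C7, C3 and C9, and back to O1. N5 bears the allyl group and has no formal charge, and neither has O1. C7 is a ring methylene between N5 and C3. C3 bears the ester group and is doubly bonded to C9, and C9 has its hydrogen and its bond to O1.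

Counted from the complex of the two partners, the energies are electronic, at B3LYP-D3(BJ)/def2-SVP in the gas phase; how far a bond has come is measured by the share made of its change in Wiberg bond order from end to end of the path.

10.6 kcal/mol up to the saddle point, -51.2 kcal/mol from end to end of the path.

The saddle point has C7-C3 at 2.28 Å (bond order 0.28) and O1-C9 at 1.97 Å (bond order 0.40).

30%: so far, on the mean, the two forming bonds have come at the saddle point; over 223 steps of the class, computed alike, the median is 31%, and the middle eight tenths run from 28% to 33%: this step lies inside that span.

These steps split at their median reaction energy, -43.3 kcal/mol: the more downhill half has its saddle points at a median of 29%, the other half at 32%: in this class the bonds have come less far at the saddle points of the more downhill steps; this step is of the more downhill half.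

Beside two other classes computed alike, from the most downhill on, each with its median reaction energy and the median of how far the bonds have come at its saddle points: this step's own class, 223 steps: -43.3 kcal/mol, 31%; 657 steps of the kind a 1,3-dipolar cycloaddition of a diazo compound to an alkene: -23.3 kcal/mol, 34%; 284 steps of the kind a four-electron ring opening of a 1-azetine: -6.2 kcal/mol, 46%.

Within 3 points of the median of this step's class: there lie eight of ten or more of its steps, and so much a next step of the class has to allow for; less far the more downhill that next step is. At the more reliable ωB97M-V/def2-TZVP the median reaction energy for the 1,3-dipolar cycloaddition of a diazo compound to an alkene would be about -31 kcal/mol in place of -23.3 kcal/mol.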